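`CC(C)(C)OC(=O)N1C[C@@H](CCl)c2c1[c:5]c(c1c2oc(C(OC)=O)n1)OC[CH:8]=[CH2:9]`

What does the C9-C8 double bond look like at the saddle point, where C5 meets C9? Let us put the step on the board: `CC(C)(C)OC(=O)N1C[C@@H](CCl)c2c1[c:5]c(c1c2oc(C(OC)=O)n1)OC[CH:8]=[CH2:9]>>C1N(C(OC(C)(C)C)=O)c2c(c3oc(C(=O)OC)nc3c3[c:5]2[CH2:9][CH:8]CO3)[C@@H]1CCl`. As drawn, the step is an attack of an aryl radical on an allyl group that makes a six-membered ring.

We read the left side. C5 is a ring carbon that carries the unpaired electron and bears no hydrogen. One neighbour of C5 is the ring carbon holding the ether oxygen, and from that oxygen a methylene group runs to C8, with C9 as the terminal methylene of the double bond. The other neighbour of C5 belongs to the fused ring whose nitrogen carries the tert-butoxycarbonyl group.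

Now the right side. C9-C5 forms, C9-C8 falls to a single bond, and C8 carries the unpaired electron in the product. Nothing breaks as drawn. The ester group and the chloromethyl group stand unchanged on both sides.

So we have two questions for the transition state: how long is C9-C5 there, and how much double-bond length has C9-C8 given up? The computation returns C9-C5 at 2.31 Å at the transition state. Across the double bond, the three structures show C9-C8 measuring 1.32 Å at the path's reactant end, a C9-C8 distance of 1.34 Å at the transition state and a C9-C8 distance of 1.49 Å at the path's product end. For the new bond we then have a C9-C5 separation of 1.51 Å at the path's product end.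

Now we turn to the energies. Here, counting starts at the minimum at the start of the path, with gas-phase electronic energy. A neural network potential named OrbMol v2 supplied both energies and geometries.

How high is the climb? This step has a barrier that comes to 7.6 kcal/mol. And where does the step come out? We arrive at a reaction energy of -34.2 kcal/mol between the minima at either end. The path was traced from one initial conformer. The potential aims to copy ωB97M-V in def2-TZVPD.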